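`[H]/N=C(\C)C(O[CH3:5])[N+:3]#[C-:4]`

Start with the bonds, and follow the labels as you go. C5-H5 breaks, C4-H5 forms, and C5-C4 forms. Where do these atoms stand in the starting molecule `[H]/N=C(\C)C(O[CH3:5])[N+:3]#[C-:4]`? C5 is the carbon of the methoxy group and H5 is one of its hydrogens. C4 is the terminal carbon of the isocyanide group, drawn with a negative formal charge, and its neighbour N3 is drawn with a positive one. What comes out? You get `[H]/N=C(\C)C1O[CH2:5][CH:4]=[N:3]1`, a five-membered ring in which C4 is bonded to the former H5, to C5 and to N3. C4-N3 is drawn triple in the reactant and drops to a double bond in the product. So the isocyanide carbon takes up both ends of a bond of the methyl group, the carbon end and the hydrogen end.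

What does the saddle point look like? There C4, C5 and H5 form a ring of three reacting atoms, while N3 stands outside that ring.

Now you can put the questions that drawn structures leave open. How high is the climb to this saddle point? And by how much does the number differ when the level is changed while the optimised structures are kept? One convention comes before any energy: unless something else is named, an energy here is an electronic energy at B3LYP-D3(BJ)/def2-SVP in the gas phase, and a barrier is counted from the minimum at the reactant end of the path.

Take the barrier through all three levels in one pass: keeping the structures of the saddle point and of the minima on both sides as B3LYP-D3(BJ)/def2-SVP gave them, the barrier in electronic energy above the minimum at the reactant end of the path in the gas phase is 54.5 kcal/mol at B3LYP-D3(BJ)/def2-SVP, 55.0 kcal/mol at B3LYP/def2-SVP and 61.1 kcal/mol at ωB97M-V/def2-TZVP.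

What does the dispersion term do here? In the calculation, at B3LYP-D3(BJ)/def2-SVP, in electronic energy, the D3(BJ) dispersion term moves the barrier, counted from the minimum at the reactant end of the path, by 0.6 kcal/mol, which counts as about the same.

Then comes the third level, and set against B3LYP-D3(BJ)/def2-SVP, ωB97M-V/def2-TZVP//B3LYP-D3(BJ)/def2-SVP raises the barrier, counted from the minimum at the reactant end of the path, by 6.6 kcal/mol, both in electronic energy in the gas phase.

And what of the reaction energy? For the geometry's own level the calculation finds a -21.4 kcal/mol reaction energy in electronic energy between the minima at the two ends of the path at B3LYP-D3(BJ)/def2-SVP in the gas phase.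

With the dispersion term left out you have a -20.9 kcal/mol reaction energy in electronic energy between the minima at the two ends of the path at B3LYP/def2-SVP//B3LYP-D3(BJ)/def2-SVP in the gas phase.

The single points at the remaining level yield a -20.8 kcal/mol reaction energy in electronic energy between the minima at the two ends of the path at ωB97M-V/def2-TZVP//B3LYP-D3(BJ)/def2-SVP in the gas phase.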